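`C=C/[CH:4]=[N+:3](/C)[O-:2].C[C:6](C1CC1)=[CH2:8]`

Two bonds have to be made, C4-C8 and O2-C6, in the reaction `C=C/[CH:4]=[N+:3](/C)[O-:2].C[C:6](C1CC1)=[CH2:8]>>C=C[C@@H:4]1[N:3](C)[O:2][C@:6](C)(C2CC2)[CH2:8]1`. In the same step C4-N3 drops to a single bond and C8-C6 drops to a single bond, while N3-O2 is drawn as a single bond on both sides of the arrow. As drawn, from left to right, this step is a 1,3-dipolar cycloaddition of a nitrone to an alkene. In the nitrone `C=C/[CH:4]=[N+:3](/C)[O-:2]`, C4 carries one hydrogen and a vinyl group, N3 carries a methyl group and a formal positive charge, and O2 carries a formal negative charge. In the alkene `C[C:6](C1CC1)=[CH2:8]`, C6 carries a methyl group and a cyclopropyl group, and C8 is a methylene end. The new bonds join the carbon end of the nitrone to the methylene end of the alkene, and the oxygen end of the nitrone to the substituted alkene carbon. The product `C=C[C@H:4]1[CH2:8][C@@:6](C)(C2CC2)[O:2][N:3]1C` holds a five-membered ring with nitrogen and oxygen adjacent. Around that ring, O2 is bonded to N3 and C6, C4 is bonded to N3 and C8, and the formal charges are gone. C6 now has four neighbours: O2, C8, the methyl group and the cyclopropyl group. The vinyl group on C4 and the cyclopropyl group are drawn unchanged, and C4 and C6 are both stereocentres in the product.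

What remains open lies on the path itself. The setting, unless another is named: electronic energy, B3LYP-D3(BJ)/def2-SVP, the gas phase, with a barrier measured from the complex of the two partners. Charges are IAO charges and bond orders are Wiberg bond orders in the IAO basis. The two pairs of atoms to look at are C4 with C8 and O2 with C6. How far apart do they stand at a point on the way up, and what is the energy there? Once 23% of the stretch of the path in which the bonds change lies behind, the electronic energy at B3LYP-D3(BJ)/def2-SVP in the gas phase has come to 13.9 kcal/mol above the complex of the two partners; C4-C8 measures 2.50 Å (bond order 0.12), O2-C6 measures 2.33 Å (0.12). Where does the transition state lie? The transition state comes at 50% of the stretch of the path in which the bonds change. How high is that saddle point? The calculation finds a barrier that comes to 20.1 kcal/mol above the complex of the two partners, in electronic energy at B3LYP-D3(BJ)/def2-SVP in the gas phase. Beside it stands a barrier that comes to 21.9 kcal/mol above the complex of the two partners, in electronic energy at ωB97M-V/def2-TZVP//B3LYP-D3(BJ)/def2-SVP in the gas phase. Is the transition state early, central or late? Early or late is judged here by the bond orders: on average the two forming bonds have come 41% of their way at the transition state (early under 40%, late over 60%), which makes it central; the place on the way, in per cent of the stretch, is a second measure. Along the path the bonds change in one stage. The bonds to look at then are again C4-C8 and O2-C6. Once 73% of the stretch of the path in which the bonds change lies behind, the electronic energy at B3LYP-D3(BJ)/def2-SVP in the gas phase has come to 12.0 kcal/mol above the complex of the two partners; C4-C8 measures 1.85 Å (bond order 0.76), O2-C6 measures 1.88 Å (0.60). The point at 73% of that stretch is not the path's end: its energy stands 24.2 kcal/mol above the minimum at the product end of the path. The calculation gives a -12.2 kcal/mol reaction energy between the minima at the two ends of the path, in electronic energy at B3LYP-D3(BJ)/def2-SVP in the gas phase. With the geometries unchanged, a better level, ωB97M-V/def2-TZVP, gives this step a reaction energy of -21.5 kcal/mol.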